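Let us begin with what the forecaster could see: the structures, the bonds that change and the question asked. It could see no number from the calculation. We write the step on the board: `C(C)[C@H](c1ccccc1)N(C)c1c(N(c2cccc(C(N(C)C)=O)[c:8]2[O-:9])C)c(=O)c1=O.[CH3:3][Br:6]>>C([C@@H](N(c1c(c(=O)c1N(c1cccc([c:8]1[O:9][CH3:3])C(N(C)C)=O)C)=O)C)c1ccccc1)C.[Br-:6]`.

As drawn, the step is a halide displacement at carbon by an aryloxide.

We read the drawing together. The substrate carries O9 as an anionic oxygen on ring carbon C8, and the two ring carbons beside C8 bear the dimethylamide group and a nitrogen. In the bromomethane, C3 bears Br6. Between the two sides of the arrow, O9-C3 forms and C3-Br6 breaks.

The forecaster pictured O9 reaching C3 from the side opposite Br6. The forecaster reasoned that the charge on O9 would spread into the ring through C8. It argued that the amide carbonyl and the polar squaramide unit should steady that charge further. It concluded that the barrier should stand above that of simple phenoxide. The forecaster judged that the two groups beside O9 should cost little against so small a methyl group. It assumed that the contacts holding the two partners should be partly given up at the saddle point. The forecaster reasoned that a strong carbon-oxygen bond and a good leaving group should make the step release energy. The transition state should therefore be somewhat early to central. The forecaster expected C3-Br6 to be stretched and O9-C3 to stand well above its final length.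

Now we turn to the calculation. The neural network potential OrbMol v2 supplied geometries and energies. For all that comes next, the zero is the complex of both partners, with gas-phase free energy (298 K, 1 atm, low modes treated after Grimme), unless noted.

How high is the step? The calculation arrives at a barrier that comes to 17.6 kcal/mol. The blind forecast of 15.0 kcal/mol for the barrier ended up 2.6 kcal/mol too low. A single starting conformer underlies the barrier.

Next we draw the two outer pictures: the bromomethane has C3-Br6 measuring 1.95 Å at the reactant end of the path, and the methylated oxygen has O9-C3 at 1.44 Å at the product end.

GFN2-xTB supplied the Wiberg bond orders and the charges. The saddle point shows a bond order of 0.33 for O9-C3 in the transition state, a bond order of 0.57 for C3-Br6 and a bond order of 1.30 for C8-O9. On the two partners, the substrate has given up charge at the saddle point, and the bromomethane has taken up charge at the transition state.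

What about the distances in that same picture? The optimised structure has O9-C3 of length 2.00 Å in the transition structure. The guess of 2.00 Å for O9-C3 came out right to the printed digit. On the bromine side we find C3-Br6 at 2.39 Å at the saddle point. The guess of 2.35 Å for C3-Br6 was 0.04 Å too short. The potential stands in for ωB97M-V/def2-TZVPD.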